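Notes to self on the bromofuran cycloaddition, forecast against calculation. The forecaster's first thought on seeing the structures was that this should be a single-step ring closure between a five-membered oxygen ring and a vinyl ketone. Before going on, the names: partner A is `Br[c:9]1[cH:3][cH:2][cH:1]o1`, which bears C1, C2, C3 and C9, and partner B is `[CH2:4]=[CH:7]C(=O)C(F)(F)F`, which bears C4 and C7. The whole labelled reaction is `Br[c:9]1o[cH:1][cH:2][cH:3]1.O=C(C(F)(F)F)[CH:7]=[CH2:4]>>O=C(C(F)(F)F)[C@H:7]1[C@:9]2(Br)O[C@@H:1]([CH:2]=[CH:3]2)[CH2:4]1`.

What the drawing alone tells me. C9 carries the bromine and sits next to the ring oxygen; C1 is the other carbon next to that oxygen and carries only a hydrogen. C4 is the methylene end of the alkene, and C7 carries the ketone with the trifluoromethyl group. C9-C7 forms and C1-C4 forms. C3-C2 rises to a double bond, while C9-C3 drops to a single bond, C2-C1 drops to a single bond and C7-C4 drops to a single bond. The reacting atoms make a ring of six at the transition state, which is endo, with the ketone's carbonyl group s-cis to the C7-C4 double bond.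

Now the forecast. The forecaster reasoned that the furan ring would be reluctant to react, since it has to give up the stabilisation of its cyclic pi system. It thought that the ketone with its trifluoromethyl group should pull electron density out of the alkene and bring its empty orbital down, so the barrier was expected to lie below that of a plain alkene with the same ring. On geometry, the forecaster pictured two new bonds of unequal length. It reasoned that C1-C4 joins two unsubstituted ends and should therefore be the short contact. It thought that C9-C7 joins two substituted carbons and would be the long one. The forecaster argued that long forming bonds and an only partly deformed ring should put the saddle point early on the path, and it expected a strongly exothermic reaction to go with that.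

On to the computed structure, geometry first. For the bond at the bromine-bearing carbon, the optimised saddle point has a C9-C7 distance of 2.77 Å at the transition state. The forecast of 2.70 Å for C9-C7 is 0.07 Å shorter than the calculated value and counts as a hit. For the bond at the methylene end, the same structure shows a C1-C4 distance of 1.88 Å. On that contact, the forecast of 2.10 Å for C1-C4 is 0.22 Å longer than the calculated value. For reference, the path ends with a C9-C7 distance of 1.60 Å at the product end of the path and a C1-C4 distance of 1.56 Å. The vibration that carries the system over the top has a single imaginary frequency of 390i cm-1, and in it C1-C4 makes up 95% of the stretching of the two forming bonds in the imaginary mode.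

Next question: how far have the bonds come at that point? A convention to fix beforehand: the charges are IAO charges and the bond orders are of Wiberg's kind, in the IAO basis, at B3LYP-D3(BJ)/def2-SVP. By that count C9-C7 stands at 14% of its change in bond order at the transition state, and C1-C4 stands at 58% of its change in bond order. On average the two forming bonds stand at 36% of their change in bond order. As for where the saddle point sits on the path, the blind forecast that the transition state would be early holds: the saddle point is early. Charge has also moved between the molecules: partner A has given up 0.28 e of charge at the transition state.

Finally the energies, with the convention noted once: barriers are counted from the separated molecules; unless something else is named they are given in electronic energy, in the gas phase, at ωB97M-V/def2-TZVP//B3LYP-D3(BJ)/def2-SVP. Across the whole step the calculation gives a -15.5 kcal/mol reaction energy in electronic energy between the separate, relaxed molecules of the two sides at ωB97M-V/def2-TZVP//B3LYP-D3(BJ)/def2-SVP in the gas phase. The climb to the saddle point comes out as a barrier of 12.1 kcal/mol in electronic energy above the separated molecules at ωB97M-V/def2-TZVP//B3LYP-D3(BJ)/def2-SVP in the gas phase. Set against this number, the blind forecast of 15.0 kcal/mol for the barrier in electronic energy above the separated molecules at ωB97M-V/def2-TZVP//B3LYP-D3(BJ)/def2-SVP in the gas phase lies 2.9 kcal/mol over the calculated value.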